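Reading `FC(F)(F)[C:2]1=[CH:1][C@@H:5](c2ccccc2)[N:4]=[N:6][CH2:7]1>>FC(F)(F)[C:2](/[CH:1]=[CH:5]\c1ccccc1)=[CH2:7].[N:4]#[N:6]` from the left, I start with the groups on the ring. The ring is six-membered: four carbons and two neighbouring nitrogens, N4 and N6, joined by a double bond. C5 stands next to N4 and carries a phenyl group and one hydrogen, and it is the one stereocentre of the ring. C7 stands next to N6 and is a plain methylene carbon with two hydrogens. Between C5 and C7 lie C1 and C2, the two carbons of the ring's carbon-carbon double bond. C1 bears one hydrogen and is bonded to C5. C2 bears the trifluoromethyl group and is bonded to C7, so that group sits right beside the methylene carbon.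

On the right of the arrow the ring is gone. The two nitrogens leave as `N#N`, and the four ring carbons remain as the open chain `[CH2:7]=[C:2](/[CH:1]=[CH:5]\c1ccccc1)C(F)(F)F`, a diene. C7 is a terminal methylene on C2, and C5 with its phenyl group is the other end of the chain. The phenyl group and C2 are drawn cis across C5-C1, and C5 is a stereocentre no more. Counting on the drawing, two carbon-nitrogen bonds break. Of the three carbon-carbon bonds in the ring, the middle one loses its double bond and the two outer ones each become double. One molecule gives two, with no partner needed. How high is the pass for this ring to shed its nitrogen?

No structure was relaxed in a solvent: each number there rests on single points at the gas-phase geometries and is set against the gas phase; energies are electronic, at B3LYP-D3(BJ)/def2-SVP, the barrier counted from the minimum at the reactant end of the path; 0.5 kcal/mol or less counts as about the same. The step has a barrier of 8.9 kcal/mol in the gas phase. For acetonitrile, the conductor-like model raises the barrier by 2.1 kcal/mol; SMD raises it by 2.7 kcal/mol. For toluene, the conductor-like model raises the barrier by 1.1 kcal/mol; SMD raises it by 1.3 kcal/mol. C5 keeps its phenyl group in the diene, and C2 keeps its trifluoromethyl group. In the conductor-like model the barrier comes out 1.0 kcal/mol higher in acetonitrile than in toluene. C7 ends as the methylene end of the diene. Charges are IAO charges. The labelled atoms are the ring carbons C1, C2, C5 and C7 and the ring nitrogens N4 and N6 as drawn: C5-N4 and C7-N6 break, C5-C1 and C2-C7 rise to double bonds, C1-C2 drops to a single bond, and N6-N4 ends as the triple bond of the departing nitrogen. At the transition state the labelled atoms bear about as much charge, signs aside, as at the reactant end of the path. In every 100 steps computed alike whose labelled atoms bear about as much charge, signs aside, at the transition state, acetonitrile in the conductor-like model lowers the barrier in 46, raises it in 18 and leaves it about the same in 36: this step belongs to the 18 with the higher barrier; in SMD acetonitrile raises this step's barrier.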